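What did the forecaster have to go on? I start there. It saw the two drawn molecules, the bonds that change, the method and the question. It saw no energy, no length, no bond order. I put myself in the same seat and read the structures.

The whole step is `C1CC12[CH:7]=[CH:3][CH:6]=[CH:8]2.N#C[CH:1]=[CH2:5]>>N#C[C@@H:1]1[C@@H:8]2C3(CC3)[C@@H:7]([CH:3]=[CH:6]2)[CH2:5]1`. To name the players: partner A is `[CH:3]1=[CH:7]C2([CH:8]=[CH:6]1)CC2`, which bears C3, C6, C7 and C8, and partner B is `[CH2:5]=[CH:1]C#N`, which bears C1 and C5. Partner A is a five-membered ring with two double bonds. Its one saturated carbon is shared with a three-membered ring. Partner B is an alkene with a cyano group on C1 and a methylene end at C5. The product has a bicyclic core. C7-C5 forms. C8-C1 forms. C7-C3 drops to a single bond, and so do C6-C8 and C5-C1. C3-C6 rises to a double bond. The reacting atoms close a ring of six at the saddle point, and the arrangement is exo.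

Now the forecast, in brief. The forecaster reasoned that the cyano group is the only activating substituent, so that electrons should flow from the diene into the alkene. It thought that this flow would be strongest toward C5, the carbon remote from the cyano group. C7 was therefore expected to come closer to C5 than C8 comes to C1. For the height, the forecaster argued that the ring locks the diene in its reactive shape, so that no conformational price should be due. It judged that one cyano group would activate the alkene moderately. It expected the three-membered ring to matter only marginally for the barrier. For the position, the forecaster reasoned that the reaction should release energy and that the forming bonds would still be long. It pictured the diene as only beginning to pyramidalize, and it expected the saddle point to lie accordingly along the path.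

That is the forecast. Now I go through the calculation, item by item. Geometry comes before energy.

I take the bond at the methylene end. The optimised saddle point has C7-C5 at 2.06 Å at the transition state. On this length, the forecast of 2.16 Å for C7-C5 is 0.10 Å longer than the calculated value and counts as a hit. I move to the bond at the carbon that bears the cyano group. There the same structure shows C8-C1 at 2.38 Å. The forecast of 2.40 Å for C8-C1 is 0.02 Å longer than the calculated value and counts as a hit. For scale, I note where both distances end up: C7-C5 at 1.56 Å at the product end of the path and C8-C1 at 1.58 Å.

Is this a true saddle point? The vibrational analysis finds a single imaginary frequency of 489i cm-1. I accept it and go on.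

Which way do the electrons go? I check the frontier orbitals: the gap from the HOMO of partner B to the LUMO of partner A at B3LYP-D3(BJ)/def2-SVP, 7.4 eV, is larger than the gap from the HOMO of partner A to the LUMO of partner B at B3LYP-D3(BJ)/def2-SVP, 4.1 eV. The charge count comes next, and it needs a definition: charges are IAO charges and bond orders are Wiberg bond orders in the IAO basis, at B3LYP-D3(BJ)/def2-SVP. On that count, partner A has given up 0.17 e of charge at the transition state.

Now the energy. I fix the convention once: the level is PBE0-D3(BJ)/def2-TZVP//B3LYP-D3(BJ)/def2-SVP in the gas phase and the energies are given in electronic energy, unless something else is named; a barrier is counted from the separated molecules. What does bending the two molecules cost? In the calculation, the electronic distortion energy of partner A at B3LYP-D3(BJ)/def2-SVP in the gas phase, 18.0 kcal/mol, is larger than that of partner B, 11.2 kcal/mol. Against that cost stands an electronic interaction energy of -19.7 kcal/mol between the two distorted partners at the transition state at B3LYP-D3(BJ)/def2-SVP in the gas phase. How does the method matter? I keep the geometries fixed and change only the energy evaluation: keeping the structures of the saddle point and of the minima on both sides as B3LYP-D3(BJ)/def2-SVP gave them, the barrier in electronic energy above the separated molecules in the gas phase is 9.6 kcal/mol at B3LYP-D3(BJ)/def2-SVP, 13.4 kcal/mol at B3LYP-D3(BJ)/def2-TZVP, 12.8 kcal/mol at ωB97X-D/def2-SVP, 16.3 kcal/mol at ωB97X-D/def2-TZVP and 9.3 kcal/mol at PBE0-D3(BJ)/def2-TZVP. The solvent model is a quick check: going from the gas phase to a conductor-like polarizable continuum model of acetonitrile at B3LYP-D3(BJ)/def2-SVP, in electronic energy, moves the barrier, counted from the separated molecules, by 0.7 kcal/mol, which counts as about the same. The far side of the path gives a reaction energy in electronic energy between the separate, relaxed molecules of the two sides at PBE0-D3(BJ)/def2-TZVP//B3LYP-D3(BJ)/def2-SVP in the gas phase that comes to -30.7 kcal/mol. I come back to the reference value, which is a barrier of 9.3 kcal/mol in electronic energy above the separated molecules at PBE0-D3(BJ)/def2-TZVP//B3LYP-D3(BJ)/def2-SVP in the gas phase. As for the height, the blind forecast of 13.0 kcal/mol for the barrier in electronic energy above the separated molecules at PBE0-D3(BJ)/def2-TZVP//B3LYP-D3(BJ)/def2-SVP in the gas phase lies 3.7 kcal/mol over the calculated value.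

One question is left: how far along the path does the saddle point sit? I turn to the bond orders for that. Bond by bond, C7-C5 stands at 49% of its change in bond order at the transition state, and C8-C1 stands at 31% of its change in bond order. Averaged, the two forming bonds have made 40% of their change in bond order on average. Regarding the position on the path, the blind forecast that the transition state would be early holds: this is an early transition state.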